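In `C[C:6](C)=[N+:3](C(F)F)[B-:4](F)(F)[CH2:2][CH:1]=[CH2:7]>>C[C:6](C)([CH2:7][CH:1]=[CH2:2])[N:3](C(F)F)[B:4](F)F`, the bond C7-C6 has to be made and the bond C2-B4 has to be broken. As drawn, from left to right, this step is a transfer of the allyl group from boron to the imine carbon within the adduct of an allylborane with an imine, over a ring of six, giving an aminoborane. The reactant, `[CH2:7]=[CH:1][CH2:2][B-:4](F)(F)[N+:3](=[C:6](C)C)C(F)F`, has a formally positive N3 joined by a double bond to C6 and by a single bond to a formally negative B4. C6 carries two methyl groups, and N3 carries a difluoromethyl group. B4 carries two fluorines and the allyl chain, which is attached through its methylene carbon C2; C1 is the central carbon of that chain, and C7 is its terminal methylene carbon, doubly bonded to C1. Within the chain, C7-C1 drops to a single bond and C1-C2 rises to a double bond, while N3-C6 drops to a single bond. The product, `[CH2:2]=[CH:1][CH2:7][C:6](C)(C)[N:3]([B:4](F)F)C(F)F`, is a neutral aminoborane: C6 now bears the allyl chain through C7, C2 is a terminal methylene carbon, and B4 has three bonds, to N3 and two fluorines. Barriers from the reactant at its lowest located minimum, in electronic energy, in the gas phase, on geometries optimised at B3LYP-D3(BJ)/def2-SVP. +3.4 kcal/mol: by so much this step's barrier moves from B3LYP-D3(BJ)/def2-SVP, 5.8 kcal/mol, to ωB97M-V/def2-TZVP, 9.2 kcal/mol. In its class 192 steps are computed alike, median move +3.8 kcal/mol; between +2.8 kcal/mol and +4.7 kcal/mol fall eight of ten moves: this step lies inside that span. The barrier at ωB97M-V/def2-TZVP of a next step computed alike is estimated by its barrier at B3LYP-D3(BJ)/def2-SVP with the class's median added, give or take 1.0 kcal/mol: the sum lay that near in eight of ten or more of the steps counted. With no median added, this step's two barriers, 5.8 kcal/mol and 9.2 kcal/mol, are 3.4 kcal/mol apart; after the median is added the sum, 9.6 kcal/mol, stands 0.4 kcal/mol away, within the allowance. This step is one of the 192 steps counted.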